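`C=[C:9](C)[NH:1][C:4](N)=[CH2:8]`

Two bonds carry this step. C9-C8 forms. N1-C9 breaks. I write the whole thing down so I can keep the labels straight: `C=[C:9](C)[NH:1][C:4](N)=[CH2:8]>>[H]/[N:1]=[C:4](\N)[CH2:8][C:9](=C)C`.

I read the reactant. N1 bears one hydrogen and sits between two carbons, C9 and C4. C9 also holds a methyl group and a terminal methylene. C4 also holds an amino group and the methylene C8, drawn as a double bond. So C9 is bonded to N1, N1 to C4, C4 to C8.

I read the product. C9 is bonded to C8. It keeps its methyl group and its methylene. N1 keeps its hydrogen. N1-C4 rises to a double bond. C4-C8 drops to a single bond. The amino group stays on C4.

So the isopropenyl carbon changes partners across three atoms. The reacting atoms C9, N1, C4 and C8 make a ring of four atoms at the transition state.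

How close are C9 and C8 there, and how stretched is the bond to nitrogen? The calculation gives lengths of 1.80 Å for C9-C8 and 1.60 Å for N1-C9 at the transition state.

Distances alone do not tell me each bond's share of its change. I need bond orders, and I fix what they mean: charges are IAO charges and bond orders are Wiberg bond orders in the IAO basis, at B3LYP-D3(BJ)/def2-SVP on the data set's geometries. Which of the two has come further? On that, at the transition state, N1-C9 is less advanced than C9-C8. In shares, C9-C8 stands at 68% of its change in bond order at the transition state, and N1-C9 stands at 33% of its change in bond order. And the two bonds of the backbone? The calculation finds N1-C4 with a bond order of 1.48 and C4-C8 with a bond order of 1.08.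

Does this picture sit nearer one side? On average, the two forming and breaking bonds have made 51% of their change in bond order on average, and the saddle point is central.

How is the charge spread over the three atoms whose partners change? The calculation puts C9 with a charge of 0.18 e at the transition state, N1 with a charge of -0.30 e and C8 with a charge of -0.38 e.

Now the energies. I state the convention: what follows is electronic energy at B3LYP-D3/TZVP in the gas phase wherever nothing else is named, with each barrier counted from the reactant as the data set optimised it on its own. The RGD1 data set gives the energies, at B3LYP-D3/TZVP; ours, on the set's geometries, are the bond orders and charges, at B3LYP-D3(BJ)/def2-SVP; the set assigned the saddle point to this reaction with a trained classifier, and it reports no path followed from it at a DFT level.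

How high is the climb? The calculation gives a barrier of 62.5 kcal/mol in electronic energy at B3LYP-D3/TZVP in the gas phase (above the reactant as the data set optimised it on its own).

How do the two sides compare? It gives a reaction energy of -11.7 kcal/mol in electronic energy at B3LYP-D3/TZVP in the gas phase (between the molecules of the two sides, each as the data set optimised it on its own).

And the way back? For that the calculation gives a reverse barrier in electronic energy at B3LYP-D3/TZVP in the gas phase (above the product as the data set optimised it on its own) that comes to 74.2 kcal/mol.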